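This discussion concerns one case, and it begins with what the forecaster had in hand. The forecaster could see the structures, the bonds that change, the level, the medium and the question asked; it could see no number of the calculation.

The step as drawn is `CO[B:8](OC)[C@@H:9]1[CH:7]=[CH:3][C:2](C)=[CH:4]1>>CO[B:8](OC)[C@H:7]1[CH:9]=[CH:4][C:2](C)=[CH:3]1`. As drawn, from left to right, this step is a [1,5]-sigmatropic shift of a boryl group around a cyclopentadiene ring. The two sides of this step are mirror images of one molecule, which a drawing without stereo marks does not show: the step is degenerate.

On the left, the structure is a five-membered carbon ring. B8 carries two methoxy groups and stands on C9, the one saturated ring carbon. C9 is joined to C7 and C4, and the methyl group stands on C2. The drawn double bonds are C7-C3 and C2-C4. On the right, B8 stands on C7, and the drawn double bonds are C9-C4 and C3-C2. So B8-C7 forms and B8-C9 breaks in the same step, C9-C4 and C3-C2 each rise to a double bond, and C7-C3 and C2-C4 each drop to a single bond. What the drawing leaves open is how high the step lies and what its transition state looks like.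

The forecaster reasoned that the ring's pi system would donate into the empty p orbital on boron in a bridged arrangement. It reasoned that the old carbon-boron sigma bond would drain into the ring. The forecaster judged that the two methoxy groups would donate lone-pair density into that same orbital and would blunt boron's acceptor power. It concluded that the bridged transition state should gain less stabilisation than one with a boron bearing only alkyl groups. It inferred that the barrier should not be very low. The forecaster reasoned that reactant and product were mirror images of equal energy. It concluded that B8 should bridge C7 and C9 equally in a symmetric, central transition state. The forecaster pictured B8-C7 and B8-C9 as stretched partial bonds of equal length. It expected both to lie past the length of a normal bond between boron and a saturated carbon.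

The energetic questions come first. Unless the sentence names something else, read every energy as electronic energy at ωB97X-D/def2-TZVP on geometries from B3LYP-D3(BJ)/def2-SVP in the gas phase and every barrier as measured from the reactant at its lowest located minimum. Between the two ends the calculation finds a reaction energy of 0.0 kcal/mol between the reactant and the product, each at its lowest located minimum, in electronic energy at ωB97X-D/def2-TZVP//B3LYP-D3(BJ)/def2-SVP in the gas phase. For the climb to the saddle point, on the geometries optimised at B3LYP-D3(BJ)/def2-SVP, the saddle point's and those of the minima on both sides, the barrier in electronic energy above the reactant at its lowest located minimum in the gas phase comes to 16.4 kcal/mol at B3LYP-D3(BJ)/def2-SVP, 16.6 kcal/mol at B3LYP/6-31G(d), 17.1 kcal/mol at B3LYP-D3(BJ)/6-31G(d), 17.6 kcal/mol at B3LYP-D3(BJ)/def2-TZVP and 16.9 kcal/mol at ωB97X-D/def2-TZVP. The blind forecast of 21.0 kcal/mol for the barrier in electronic energy above the reactant at its lowest located minimum at ωB97X-D/def2-TZVP//B3LYP-D3(BJ)/def2-SVP in the gas phase lies 4.1 kcal/mol over the calculated value.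

Turning to the geometry, the two ends of the path carry B8-C9 at 1.60 Å at the reactant end of the path and B8-C7 at 1.60 Å at the product end of the path. At the saddle point the optimised structure has B8-C7 at 1.80 Å at the transition state. The forecast of 1.90 Å for B8-C7 is 0.10 Å longer than the calculated value and counts as a hit. The same structure has B8-C9 at 1.81 Å. The forecast of 1.90 Å for B8-C9 is 0.09 Å longer than the calculated value and counts as a hit.

How far have the bonds come at that point? Bond orders are Wiberg bond orders in the IAO basis and charges are IAO charges, at B3LYP-D3(BJ)/def2-SVP. The saddle point carries a bond order of 0.50 for B8-C7 at the transition state and a bond order of 0.49 for B8-C9. The ring bonds at C9 and C7 have a bond order of 1.31 for C9-C4 and a bond order of 1.31 for C7-C3. The two ring bonds at C2 have a bond order of 1.42 for C3-C2 and a bond order of 1.42 for C2-C4. On the atoms, the calculation places a charge of -0.27 e on C9 at the reactant end of the path and a charge of -0.21 e on C9 at the transition state. For the other ring carbon it places a charge of -0.15 e on C7 at the reactant end of the path and a charge of -0.21 e on C7 at the transition state. The same two points give a charge of 0.50 e on B8 at the reactant end of the path and a charge of 0.50 e on B8 at the transition state.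

Along the path the bonds change in one stage. Set against the two ends of the path, B8-C7 has covered 53% of the way to its product bond order at the transition state, and B8-C9 has covered 47% of the way to its product bond order. On average the two forming and breaking bonds stand at 50% of their change in bond order. The blind forecast that the transition state would be central holds: this is a central transition state.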